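`CCC[C@H]1C[C@H:2]2[CH:4]=[N:5][C@:6]1(C)[N:3]=[N:7]2`

A: C6 carries a methyl group and stands next to the ring carbon with the propyl group; it is also bonded to N5 and N3. C2 carries a hydrogen and is bonded to C4, N7 and the ring methylene.

B: How are these atoms tied together in `CCC[C@H]1C[C@H:2]2[CH:4]=[N:5][C@:6]1(C)[N:3]=[N:7]2`?

A: C2 and C6 are the bridgeheads of a bicycle with three two-atom bridges. One bridge is N3 and N7, joined by a double bond. Another is C4 and N5, also joined by a double bond. The third is the methylene and the carbon with the propyl group.

B: What has to change on the way to `CCC[C@H]1CC=CN=C1C` and `N#N`?

A: C6-N3 breaks and N7-C2 breaks. N3 and N7 leave as dinitrogen. In the six-membered ring that stays behind, C6-N5 rises to a double bond, C2-C4 rises to a double bond, and C4-N5 drops to a single bond.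

B: What would one expect from the structures alone?

A: The forecaster reasoned that the triple bond of dinitrogen would make the step strongly downhill. From that it judged that the transition state should be early. It argued that the lone pair on N5 would support C6 once C6-N3 stretched. C2 should get only weaker help, from conjugation with the imine. The forecaster expected C6-N3 to lengthen first, with N7-C2 following. It pictured a single transition state and no intermediate, which would make one stage.

B: And the height of the barrier?

A: The forecaster reasoned that the imine in the ring and the substitution at C6 would lower the cost of losing dinitrogen.

B: Then let us walk the path. What conventions apply to its numbers?

A: Unless something else is named, an energy here is an electronic energy at B3LYP-D3(BJ)/def2-SVP in the gas phase, and a barrier is counted from the minimum at the reactant end of the path. The bond orders are of Wiberg's kind, in the IAO basis.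

B: What do the bridgeheads and their nitrogens look like near the reactant end?

A: The atoms to watch are those of the two breaking bonds: 1% into the stretch of the path in which the bonds change, the electronic energy at B3LYP-D3(BJ)/def2-SVP in the gas phase stands at 1.2 kcal/mol above the minimum at the reactant end of the path; C6-N3 is 1.58 Å long (bond order 0.85), N7-C2 is 1.57 Å long (0.88).

B: How high is the top of the path?

A: The calculation finds a 6.6 kcal/mol barrier in electronic energy above the minimum at the reactant end of the path at B3LYP-D3(BJ)/def2-SVP in the gas phase. Beside it stands a 9.9 kcal/mol barrier in electronic energy above the minimum at the reactant end of the path at ωB97M-V/def2-TZVP//B3LYP-D3(BJ)/def2-SVP in the gas phase. The blind forecast of 31.0 kcal/mol for the barrier in electronic energy above the minimum at the reactant end of the path at B3LYP-D3(BJ)/def2-SVP in the gas phase lies 24.4 kcal/mol over the calculated value.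

B: Where does the transition state sit in the stretch?

A: The transition state lies at 26% of the stretch of the path in which the bonds change. On its position, the blind forecast that the transition state would be early holds: judged by how far the bond changes have come, the transition state is early.

B: Do the two breaking bonds go one after the other?

A: Compare them across the stretch: C6-N3 is half changed at 34% of the stretch of the path in which the bonds change, and N7-C2 is half changed at 33% of that stretch. At the saddle point the picture is this pair again: N7-C2 and C6-N3 are about equally far along at the transition state. The blind forecast that C6-N3 would change before N7-C2 along the path does not hold: along the path N7-C2 and C6-N3 change together.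

B: What about the shape of the whole path?

A: Turning to its shape, the forecast that the path would run in one stage holds: along the path the bonds change in one stage.

B: What remains of the two bonds toward the product end?

A: Look once more at the bridgeheads and the departing nitrogens: 75% into the stretch of the path in which the bonds change, the electronic energy at B3LYP-D3(BJ)/def2-SVP in the gas phase stands at 14.4 kcal/mol below the minimum at the reactant end of the path; C6-N3 is 2.27 Å long (bond order 0.11), N7-C2 is 2.34 Å long (0.10).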